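We begin with the rings of `ONC(=O)c1nc2c(CN(CC2)Cc2c[c:3]([N:5]([CH:2](C)C)[C:4](/C=C/c3ccccc3)=[O:1])ccc2)s1`, compound P: a thiazole fused to a tetrahydropyridine, whose ring nitrogen reaches through a methylene link to a benzene ring. The thiazole carries a hydroxamic acid on its carbon between nitrogen and sulfur. Meta to the methylene link, the benzene ring holds C3, bonded to N5. That nitrogen carries an isopropyl group through C2 and the carbonyl carbon C4, with O1 on C4 and a styryl group beyond it. In each the step is a rotation around the carbon-nitrogen bond of an N-aryl amide.

Our second drawing is `[CH:9]([N:6]([c:7]1onc(-c2cccc([N+]([O-])=O)c2)n1)[C:10](=[O:8])C)(C)C`, compound Q: a nitrobenzene ring joined directly to an oxadiazole, whose carbon C7 is bonded to N6. On N6 we find an isopropyl group through C9 and an acetyl group, with C10 as its carbonyl carbon and O8 as its oxygen. The source of the structures and energies is a neural network potential named OrbMol v2.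

The third is `[C@H]1(C)CC[C@@H:16](CC1)[C:12](=[O:13])[N:15]([C@@H:11]1CCCCN(C)C1=O)[c:14]1c(C(O)=O)sc(c1)C#CC(C)(C)C`, compound R: a thiophene, a lactam ring and a cyclohexane gathered around N15. The thiophene carbon C14 is bonded to N15; its neighbour in the ring holds a carboxylic acid, and the far side of the ring holds an alkyne capped by a tert-butyl group. N15 is bonded as well to C11, a lactam ring carbon next to the lactam carbonyl, and the lactam nitrogen carries a methyl group. The carbonyl carbon C12 holds O13 and joins C16 of the cyclohexane, which bears a methyl group across the ring.

How do these barriers rank? We walk through each motion on the board first, beginning with compound P. C2 and C3 of compound P trade places: C2 is on the side of O1 in the starting form, C3 in the final form. The group joined through C2-N5 of compound P turns as well. At the top of the barrier C4-N5 of compound P comes to 1.44 Å; it is 1.38 Å in the starting form and 1.38 Å in the final form.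

Compound Q takes the next column, with its acetyl group swinging round. In the starting form C9 of compound Q stands on the side of O8, and in the final form C7 does. A turn about N6-C7 of compound Q comes with the motion. A turn about N6-C9 of compound Q comes with the motion. In the starting form C10-N6 of compound Q is 1.41 Å, at the top of the barrier 1.46 Å, in the final form 1.40 Å. The potential was fitted to ωB97M-V/def2-TZVPD.

Compound R fills the last column. In the starting form C11 of compound R stands on the side of O13, and in the final form C14 does. The group joined through C12-C16 of compound R turns as well. In the starting form C12-N15 of compound R is 1.38 Å, at the top of the barrier 1.44 Å, in the final form 1.38 Å.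

Now we turn to the energies. The measure is gas-phase electronic energy, from the starting form. We read off a climb of 17.0 kcal/mol to the saddle point for compound P. Each barrier comes from one starting conformer only. Next we write down a 9.6 kcal/mol barrier for compound Q, and beside it a 23.0 kcal/mol barrier for compound R. One saddle point was found in each molecule, and more may exist. The second minimum of compound P sits 4.6 kcal/mol above the first. The step of compound Q ends 3.3 kcal/mol above its start. The end of compound R lies 3.0 kcal/mol above the start. From the lowest barrier to the highest the order is compound Q, compound P, compound R. We look back along the board at what sits on each nitrogen: an isopropyl group in compound P and compound Q, a lactam ring carbon in compound R. These are different molecules, so a gap in barrier need not come from the axis alone.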